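Let us begin with the bonds that have to be made and broken in `C[CH2:2]OC(O)(O)[CH:5]=[O:6]>>C[CH:2]1OC(O)(O)[CH:5]1[OH:6]`: you must make C2-C5 and O6-H2, and you must break C2-H2. Steps of two public data sets, computed anew, with the same pattern of forming, breaking and order-changing bonds between the same elements make up its class.

What is the molecule on the left? You have a chain interrupted by one ether oxygen. On one side of that oxygen sits an ethyl group; on the other side sits a carbon that carries two hydroxyl groups and an aldehyde group. Which atom is C2? It is the methylene carbon of the ethyl group, so it bears the methyl group, the ether oxygen, H2 and one further hydrogen. Which atom is C5? It is the aldehyde carbon: it is joined to the carbon with the two hydroxyl groups, it bears one hydrogen of its own, and it holds O6 by a double bond. What lies between C2 and C5 as drawn? Two atoms: the ether oxygen and the carbon with the two hydroxyl groups.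

Now follow the reacting atoms. H2 leaves C2 and ends on O6, and C5-O6 drops to a single bond. At the saddle point, C2, H2, O6 and C5 form a ring of four atoms. The methyl group and the two hydroxyl groups keep their places as drawn.

And the product? The new C2-C5 bond closes a ring of four atoms: C2, the ether oxygen, the carbon with the two hydroxyl groups, and C5. In that ring, C2 now bears the methyl group and one hydrogen, and C5 bears one hydrogen and a hydroxyl group made of O6 and the former H2.

On geometries from B3LYP-D3(BJ)/def2-SVP throughout: electronic energies in the gas phase, with barriers from the minimum at the reactant end of the path. -0.3 kcal/mol: by so much this step's barrier moves from B3LYP/def2-SVP, 82.7 kcal/mol, to B3LYP-D3(BJ)/def2-SVP, 82.4 kcal/mol. The 95 steps of its class computed alike show -0.5 kcal/mol in the median for that change, eight of ten between -1.4 kcal/mol and 0.0 kcal/mol: this step lies inside that span. A small median move, -0.5 kcal/mol: what counts on a next step of this class computed alike is the allowance, 0.9 kcal/mol around the barrier at B3LYP/def2-SVP with the median added: it held in eight of ten or more of these steps. This step's own sum, 82.2 kcal/mol, misses its barrier at B3LYP-D3(BJ)/def2-SVP by 0.2 kcal/mol: within the allowance; taken as it is, the barrier at B3LYP/def2-SVP misses that at B3LYP-D3(BJ)/def2-SVP by 0.3 kcal/mol; this step is itself among the 95 steps counted.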